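On the left of the arrow stand two molecules, and the groups on their reacting atoms can be read straight from the drawing: `COc1ccc([CH:2]=[N+:7]=[N-:6])cc1.C/[CH:4]=[CH:9]\C=O>>COc1ccc([C@@H:2]2[N:7]=[N:6][C@H:4](C)[C@@H:9]2C=O)cc1`. In `COc1ccc([CH:2]=[N+:7]=[N-:6])cc1`, C2 carries one hydrogen and an aryl ring with a methoxy group, and it is bonded to N7, with N6 at the end of the chain. In `C/[CH:4]=[CH:9]\C=O`, C4 carries a methyl group, C9 carries an aldehyde group, and the two carbons are joined by a double bond. The product holds a five-membered ring of C2, N7, N6, C4 and C9, with the aryl ring still on C2, the aldehyde group on C9 and the methyl group on C4. Two bonds are new: C2-C9 forms and N6-C4 forms. C2-N7 drops to a single bond, and so does C9-C4. The step drawn here, read from left to right, is a 1,3-dipolar cycloaddition of a diazo compound to an alkene.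

What has to be known before a barrier can be trusted as a number? To begin with, the structures it stands on. The saddle point and the minima on both sides were optimised at B3LYP-D3(BJ)/def2-SVP, and at that saddle point the reacting atoms form a ring of five atoms, with the aldehyde carbonyl group s-trans to the reacting double bond beside it. Every other level here is a single point on those geometries. Two questions stay open. What does a change of level do to the barrier on these same structures? And how high is the barrier at each level?

The level is B3LYP-D3(BJ)/def2-SVP in the gas phase, the energies are given in electronic energy and a barrier is counted from the separated molecules, unless something else is named. The levels are best taken one at a time. In electronic energy in the gas phase, the change from B3LYP-D3(BJ)/def2-SVP to B3LYP/def2-SVP//B3LYP-D3(BJ)/def2-SVP raises the barrier, counted from the separated molecules, by 9.9 kcal/mol. And the remaining level? In electronic energy in the gas phase, the change from B3LYP-D3(BJ)/def2-SVP to ωB97X-D/def2-SVP//B3LYP-D3(BJ)/def2-SVP raises the barrier, counted from the separated molecules, by 3.3 kcal/mol.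

A shift alone leaves the height itself unstated, so what are the barriers? One set of structures, the saddle point and the minima on both sides as optimised at B3LYP-D3(BJ)/def2-SVP, gives a barrier in electronic energy above the separated molecules in the gas phase of 8.6 kcal/mol at B3LYP-D3(BJ)/def2-SVP, 18.5 kcal/mol at B3LYP/def2-SVP and 11.9 kcal/mol at ωB97X-D/def2-SVP.

One more thing has to be asked: how do the two sides of the arrow stand to each other? The calculation has a reaction energy that comes to -25.6 kcal/mol in electronic energy between the separate, relaxed molecules of the two sides at B3LYP-D3(BJ)/def2-SVP in the gas phase. Beside it stands a reaction energy that comes to -16.1 kcal/mol in electronic energy between the separate, relaxed molecules of the two sides at B3LYP/def2-SVP//B3LYP-D3(BJ)/def2-SVP in the gas phase. The third entry is a reaction energy that comes to -34.1 kcal/mol in electronic energy between the separate, relaxed molecules of the two sides at ωB97X-D/def2-SVP//B3LYP-D3(BJ)/def2-SVP in the gas phase.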